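In `C[N-:3][N+:6]#[C:4]C(F)(F)F.CC[CH:7]=[C:2](C)C>>CC[C@H:7]1[N:3](C)[N:6]=[C:4](C(F)(F)F)[C:2]1(C)C`, N3 carries a methyl group and stands next to N6, while C4, bound to N6 by a triple bond, carries the trifluoromethyl group. On the other partner, C7 carries an ethyl group and a hydrogen, and C2 carries two methyl groups. The step drawn here, read from left to right, is a 1,3-dipolar cycloaddition of a nitrile imine to an alkene. Two bonds form, C4-C2 and N3-C7, and a ring of five atoms closes: N3, N6, C4, C2 and C7. C2-C7 drops to a single bond, and C4-N6 is drawn double on the product side.

The forecaster reasoned that the trifluoromethyl group on C4 would make that carbon strongly electrophilic. It expected the three alkyl groups of the alkene to favour donation from its filled orbital into the empty orbital of the dipole. A cost should arise where C4 and its trifluoromethyl group approach C2 with its two methyl groups. The forecaster expected that cost to raise the barrier somewhat. The forecaster reasoned that two pi bonds would give way to two sigma bonds and that the charge separation of the dipole would vanish. It expected a gain in energy that the new ring and the quaternary carbon would offset only in part.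

For the energies of this step, the level is ωB97M-V/def2-TZVP//B3LYP-D3(BJ)/def2-SVP in the gas phase, the energies are given in electronic energy and a barrier is counted from the separated molecules, unless something else is named. The calculation places the saddle point at a barrier of 8.1 kcal/mol above the separated molecules, in electronic energy at ωB97M-V/def2-TZVP//B3LYP-D3(BJ)/def2-SVP in the gas phase. The blind forecast of 14.0 kcal/mol for the barrier in electronic energy above the separated molecules at ωB97M-V/def2-TZVP//B3LYP-D3(BJ)/def2-SVP in the gas phase turned out 5.9 kcal/mol too high.

The same saddle point can be quoted in other kinds of energy. With zero-point energy, the step has a barrier of 8.9 kcal/mol above the separated molecules, in electronic energy with zero-point energy at ωB97M-V/def2-TZVP//B3LYP-D3(BJ)/def2-SVP in the gas phase. Enthalpy gives a barrier of 8.4 kcal/mol above the separated molecules, in enthalpy at ωB97M-V/def2-TZVP//B3LYP-D3(BJ)/def2-SVP in the gas phase. The free energy of activation is the difference in free energy between the saddle point and the separated reactants at a stated temperature and standard state. On that scale the step has a barrier of 23.8 kcal/mol above the separated molecules, in free energy (harmonic, 1 atm) at ωB97M-V/def2-TZVP//B3LYP-D3(BJ)/def2-SVP in the gas phase. The Grimme treatment of the low modes gives a barrier of 23.5 kcal/mol above the separated molecules, in free energy (low modes after Grimme, 1 atm) at ωB97M-V/def2-TZVP//B3LYP-D3(BJ)/def2-SVP in the gas phase. A change of standard state brings a barrier of 21.9 kcal/mol above the separated molecules, in free energy (harmonic, 1 M) at ωB97M-V/def2-TZVP//B3LYP-D3(BJ)/def2-SVP in the gas phase. With both changes, the step has a barrier of 21.6 kcal/mol above the separated molecules, in free energy (low modes after Grimme, 1 M) at ωB97M-V/def2-TZVP//B3LYP-D3(BJ)/def2-SVP in the gas phase.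

The geometries can also stay fixed while the method changes. Level after level on the same structures (the saddle point and the minima on both sides, from B3LYP-D3(BJ)/def2-SVP), the barrier in electronic energy above the separated molecules in the gas phase reads 2.4 kcal/mol at B3LYP-D3(BJ)/def2-SVP, 11.6 kcal/mol at B3LYP/6-31G(d), 7.1 kcal/mol at B3LYP-D3(BJ)/def2-TZVP, 9.9 kcal/mol at M06-2X/def2-TZVP and 8.1 kcal/mol at ωB97M-V/def2-TZVP. Set against the level of the geometries, in electronic energy in the gas phase, the change from B3LYP-D3(BJ)/def2-SVP to B3LYP-D3(BJ)/def2-TZVP//B3LYP-D3(BJ)/def2-SVP raises the barrier, counted from the separated molecules, by 4.7 kcal/mol. Likewise, in electronic energy in the gas phase, the change from B3LYP-D3(BJ)/def2-SVP to M06-2X/def2-TZVP//B3LYP-D3(BJ)/def2-SVP raises the barrier, counted from the separated molecules, by 7.5 kcal/mol. Finally, in electronic energy in the gas phase, the change from B3LYP-D3(BJ)/def2-SVP to B3LYP/6-31G(d)//B3LYP-D3(BJ)/def2-SVP raises the barrier, counted from the separated molecules, by 9.2 kcal/mol.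

The path ends in the ring. It has a reaction energy of -66.0 kcal/mol between the minima at the two ends of the path, in electronic energy at ωB97M-V/def2-TZVP//B3LYP-D3(BJ)/def2-SVP in the gas phase. It also has a reaction energy of -59.1 kcal/mol between the minima at the two ends of the path, in electronic energy at B3LYP-D3(BJ)/def2-SVP in the gas phase. The two sides show a reaction energy of -74.6 kcal/mol between the separate, relaxed molecules of the two sides, in electronic energy at ωB97M-V/def2-TZVP//B3LYP-D3(BJ)/def2-SVP in the gas phase. The blind forecast of -46.0 kcal/mol for the reaction energy in electronic energy between the separate, relaxed molecules of the two sides at ωB97M-V/def2-TZVP//B3LYP-D3(BJ)/def2-SVP in the gas phase turned out 28.6 kcal/mol too high.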